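The bonds to be made in `C/[N:1]=[N+:2](\C)[N-:5]c1ccccc1.Cl[C:4]#[CH:9]>>C[N:1]1[N:2](C)[N:5](c2ccccc2)[CH:9]=[C:4]1Cl` are N1-C4 and N5-C9, and no bond of either reactant breaks outright. The other changes that the drawing shows are changes of bond order, at N1-N2 and at C4-C9.

The step drawn here, read from left to right, is a 1,3-dipolar cycloaddition of an azimine to an alkyne.

The azimine `C/[N:1]=[N+:2](\C)[N-:5]c1ccccc1` is an open chain of three nitrogen atoms, N1, N2 and N5. N1 stands at one end of the chain, carries a methyl group and is joined to N2 by a double bond. N2 is the middle atom; it carries a methyl group of its own and the formal positive charge. N5 stands at the other end, carries a phenyl group and the formal negative charge, and is joined to N2 by a single bond. The alkyne `[CH:9]#[C:4]Cl` has two carbon atoms joined by a triple bond: C4 carries chlorine and C9 carries hydrogen.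

The step joins the two ends of the nitrogen chain to the two alkyne carbons. N1, the end with the methyl group, bonds to C4, the carbon with the chlorine. N5, the end with the phenyl group, bonds to C9, the carbon with the hydrogen. N1-N2 drops to a single bond, and C4-C9 drops to a double bond. N2-N5 is drawn as a single bond on both sides of the arrow. None of the bonds to the methyl groups, the phenyl group, the chlorine or the hydrogen stands among those that change. At the saddle point the reacting atoms N1, N2, N5, C9 and C4 form a ring of five atoms.

The product `CN1C(Cl)=CN(c2ccccc2)N1C` holds a new five-membered ring of three nitrogen atoms and two carbon atoms, and no atom in it carries a formal charge. Each ring nitrogen now bears three single bonds.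

Both barriers count from the separated molecules, at B3LYP-D3(BJ)/def2-SVP, with geometries and harmonic frequencies of that level, as ideal gases at 298.15 K and 1 atm each; in this class two molecules meet at the saddle point. A Gibbs free energy of activation adds to the electronic barrier the changes in zero-point energy, thermal enthalpy and, times minus the temperature, entropy. In electronic energy 11.4 kcal/mol, in free energy 23.3 kcal/mol: this reaction's correction comes to +11.9 kcal/mol. Two molecules become one unit at the saddle point, so free motion turns into vibration: the entropy term alone comes to +11.8 kcal/mol. Four in five of 338 counted reactions of the class show a correction from +12.1 kcal/mol to +14.7 kcal/mol, median +13.7 kcal/mol; here it lies under that range. A margin of 1.6 kcal/mol around the electronic barrier plus 13.7 kcal/mol took in at least four in five of these reactions: keep it for a further reaction. Here: 11.4 kcal/mol plus 13.7 kcal/mol makes 25.1 kcal/mol, against 23.3 kcal/mol computed: 1.8 kcal/mol apart, outside the margin.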